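`CCO/[CH:8]=[CH:5]/[CH2:1][O:9][CH:4]=[CH2:7]`

To get from this ether to its aldehyde, C7-C8 forms and O9-C1 breaks. Around those two bonds the rest of the chain reorganises: C4-O9 rises to a double bond, C1-C5 rises to a double bond, C7-C4 drops to a single bond and C5-C8 drops to a single bond. Written out in full, the step is `CCO/[CH:8]=[CH:5]/[CH2:1][O:9][CH:4]=[CH2:7]>>CCO[C@H:8]([CH2:7][CH:4]=[O:9])[CH:5]=[CH2:1]`. The ethoxy group stays on C8, which ends up joined to C7 and C5 as well as to the oxygen of that group. C4 becomes the aldehyde carbon, and C1 becomes the methylene end of a new vinyl group. The reacting atoms C8, C5, C1, O9, C4 and C7 make up one chain with C8 and C7 as its ends. At the transition state they form a ring of six atoms, and the calculation has that ring as a boat.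

The step drawn here, read from left to right, is a Claisen-type [3,3]-sigmatropic rearrangement of an allyl vinyl or allyl aryl ether, sulfide or amine.

What I want from the calculation is the height of the pass. How high is it? When someone quotes me a barrier for this saddle point, what exactly is that number, and how far does it move when the method or the surroundings are swapped?

Those questions need a convention to start from. Energies are given in electronic energy at ωB97M-V/def2-TZVP//B3LYP-D3(BJ)/def2-SVP in the gas phase, unless something else is named, and a barrier is counted from the reactant at its lowest located minimum. For this step, the calculation finds a barrier in electronic energy above the reactant at its lowest located minimum at ωB97M-V/def2-TZVP//B3LYP-D3(BJ)/def2-SVP in the gas phase that comes to 36.4 kcal/mol.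

Now leave the structures alone and swap only the method used for the energy. On the geometries optimised at B3LYP-D3(BJ)/def2-SVP, the saddle point's and those of the minima on both sides, the barrier in electronic energy above the reactant at its lowest located minimum in the gas phase comes to 29.8 kcal/mol at B3LYP-D3(BJ)/def2-SVP, 28.3 kcal/mol at B3LYP-D3(BJ)/def2-TZVP, 33.6 kcal/mol at PBE0-D3(BJ)/def2-SVP, 37.2 kcal/mol at ωB97X-D/def2-SVP and 36.4 kcal/mol at ωB97M-V/def2-TZVP.

My yardstick for the shifts is the first value in that row, from the method that made the geometries. Keeping the functional, in electronic energy in the gas phase, the change from B3LYP-D3(BJ)/def2-SVP to B3LYP-D3(BJ)/def2-TZVP//B3LYP-D3(BJ)/def2-SVP lowers the barrier, counted from the reactant at its lowest located minimum, by 1.4 kcal/mol. For one swap of functional, in electronic energy in the gas phase, the change from B3LYP-D3(BJ)/def2-SVP to PBE0-D3(BJ)/def2-SVP//B3LYP-D3(BJ)/def2-SVP raises the barrier, counted from the reactant at its lowest located minimum, by 3.9 kcal/mol. For the other, in electronic energy in the gas phase, the change from B3LYP-D3(BJ)/def2-SVP to ωB97X-D/def2-SVP//B3LYP-D3(BJ)/def2-SVP raises the barrier, counted from the reactant at its lowest located minimum, by 7.4 kcal/mol.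

Last come the surroundings of the molecule, with two solvents and two continuum models for each. Starting with the first solvent, going from the gas phase to a conductor-like polarizable continuum model of acetonitrile at B3LYP-D3(BJ)/def2-SVP, in electronic energy, lowers the barrier, counted from the reactant at its lowest located minimum, by 2.5 kcal/mol. With its second model, going from the gas phase to the SMD (solvation model based on density) continuum model of acetonitrile at B3LYP-D3(BJ)/def2-SVP, in electronic energy, lowers the barrier, counted from the reactant at its lowest located minimum, by 2.4 kcal/mol. The other solvent gets the same two treatments. On the first of them, going from the gas phase to a conductor-like polarizable continuum model of toluene at B3LYP-D3(BJ)/def2-SVP, in electronic energy, lowers the barrier, counted from the reactant at its lowest located minimum, by 1.3 kcal/mol. Finally, going from the gas phase to the SMD (solvation model based on density) continuum model of toluene at B3LYP-D3(BJ)/def2-SVP, in electronic energy, lowers the barrier, counted from the reactant at its lowest located minimum, by 1.4 kcal/mol.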